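To make in `CS/[CH:3]=[CH:5]/[CH:8]=[CH2:7].C=CC(=O)[CH:4]=[CH2:9]>>C=CC(=O)[C@H:4]1[CH2:7][CH:8]=[CH:5][C@@H:3](SC)[CH2:9]1`: the new bonds C7-C4 and C3-C9. To break outright: nothing, though C3-C5, C7-C8 and C4-C9 each drop to a single bond, and C8-C5 rises to a double bond.

Who's who, for my notes. The first molecule is an open-chain diene, a chain of four carbons running C3, C5, C8, C7. C7 is a bare methylene end. C3, the other end, carries a methylthio group through sulfur, plus one hydrogen. The second molecule is divinyl ketone, with a carbonyl carbon between two vinyl groups. Only one vinyl group has labels: C9 is its methylene end, and C4 is the carbon bonded straight to the carbonyl carbon. The other vinyl group sits on the far side of the carbonyl.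

New in the product: a six-membered carbon ring. C3 now bears sulfur and C4 the carbonyl carbon, each as a ring carbon with one hydrogen, and C7 and C9 are ring methylenes.

A card (the numbers of one class's reactions, counted together) of this reaction's class rests on 31 reactions that we have computed ourselves; each is, as drawn, a Diels-Alder reaction; all of them pair a 1-substituted open-chain diene with a monosubstituted alkene; where a reaction has more than one path, the card counts the one that puts the dienophile's carbonyl, cyano or nitro group on its double bond endo (under the diene, towards its two inner carbons) and places the carbon that bears it 1,3 to the diene's substituted carbon on the new ring. At ωB97M-V/def2-TZVP//B3LYP-D3(BJ)/def2-SVP in the gas phase, all energies are electronic; a barrier counts from the separated molecules. The card's barriers: median 18.5 kcal/mol; eight in ten from 14.6 kcal/mol to 22.4 kcal/mol. The card checks itself: one member is left out and estimated by the median of the rest, and so each in turn; the mean miss is 3.6 kcal/mol, and for 10% of the members the estimate comes within two kcal/mol. Left out in its turn, this reaction is given 18.6 kcal/mol. Computed for this reaction itself, the barrier is 14.8 kcal/mol. The range of eight in ten of the card's barriers has this one inside it. The estimate is 3.8 kcal/mol too high; this miss is about as large as the card's mean error, 3.6 kcal/mol. Of the two forming bonds the card counts, in each reaction, the shorter and the longer; at the saddle point, for the shorter forming bond (C3-C9 here) eight of ten of the card's reactions have 2.06 Å to 2.15 Å, the card estimates 2.11 Å, and the calculation gives 2.11 Å; for the longer forming bond (C7-C4 here) eight of ten of the card's reactions have 2.33 Å to 2.52 Å, the card estimates 2.42 Å, and the calculation gives 2.35 Å.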